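`Br[C:7]([CH:4]=[CH2:1])=[CH2:6].COC[C:3](C)=[S:9]>>COC[C@:3]1(C)[CH2:1][CH:4]=[C:7](Br)[CH2:6][S:9]1`

`Br[C:7]([CH:4]=[CH2:1])=[CH2:6].C[C:3](C1CC1)=[S:9]>>C[C@@:3]1(C2CC2)[CH2:1][CH:4]=[C:7](Br)[CH2:6][S:9]1`

As drawn, from left to right, either reaction is a hetero-Diels-Alder reaction of a diene with a thiocarbonyl compound.

The methoxymethyl member and the cyclopropyl member differ in one group: the methoxymethyl group on the thioketone of the one is a cyclopropyl group on the thioketone of the other. Both members share the diene, a butadiene with a bromine atom on the inner carbon C7; its four-carbon chain runs C1, C4, C7, C6, with methylene ends at C1 and C6. In each member the partner is a thioketone whose carbon C3 is double-bonded to the sulfur atom S9 and also bears a methyl group and the varied group. Two bonds form in both members: C1-C3 and C6-S9. No bond is drawn as breaking outright. C3-S9 drops to a single bond, as do C1-C4 and C7-C6, and C4-C7 rises to a double bond. The varied group sits directly on C3, an atom that gains a new bond. In the methoxymethyl member a methylene carbon is attached to C3, with the oxygen beyond it; in the cyclopropyl member a ring carbon is attached there. The products are dihydrothiopyrans, six-membered rings of S9, C3, C1, C4, C7 and C6. Bromine remains on C7, and C3 carries the methyl group and the varied group.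

The level B3LYP-D3(BJ)/def2-SVP and the gas phase apply to every barrier here; two barriers that lie 1.0 kcal/mol or less apart count as too close to call; both kinds of energy rest on the geometries computed at B3LYP-D3(BJ)/def2-SVP, and the harmonic frequencies are computed there too; both members' barriers are counted from the separated molecules; to get the zero-point-corrected energy, the harmonic vibrations' zero-point energy is added to the electronic energy. Each member's transition state is the exo one; the endo paths are not compared here.

For the methoxymethyl member the barrier in electronic energy is 5.4 kcal/mol, for the cyclopropyl member it is 9.4 kcal/mol; the gap is 4.0 kcal/mol, and the lower barrier is the methoxymethyl member's.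

The barriers in the zero-point-corrected energy are 7.0 kcal/mol for the methoxymethyl member and 10.8 kcal/mol for the cyclopropyl member: the methoxymethyl member has the lower barrier, by 3.8 kcal/mol.

With the change of the kind of energy the methoxymethyl member's barrier moves by +1.6 kcal/mol and the cyclopropyl member's by +1.4 kcal/mol; the cyclopropyl member's barrier less the methoxymethyl member's makes a gap of +4.0 kcal/mol before the change and of +3.8 kcal/mol after, a move of 0.2 kcal/mol.

Among 80 counted pairs that 107 reactions of the class form, by size, the median move is 1.3 kcal/mol for a barrier and 0.1 kcal/mol for a gap, and eight gaps of ten move by 0.3 kcal/mol or less; of the 57 pairs with a called gap in electronic energy the order is the same in the zero-point-corrected energy for 57, the other way round for none and too close to call for none; this pair is among those counted.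

With a further pair of the class in view, the gap in electronic energy stands for the gap in the zero-point-corrected energy, give or take 0.3 kcal/mol in eight cases of ten; the barriers themselves move at least twice as far: 1.3 kcal/mol in the median against 0.1 kcal/mol; the 0.3 kcal/mol comes from the spread of the gaps' moves and says nothing of the error of the harmonic treatment.

For this pair the gap's move is 0.2 kcal/mol: within the 0.3 kcal/mol that covers eight cases of ten; and the order stands: the lower barrier is the methoxymethyl member's in electronic energy and in the zero-point-corrected energy.

How often such an estimate holds was counted on some computed cases of the class; for further cases it may hold less often.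

With the geometries unchanged, a better level, ωB97M-V/def2-TZVP, gives electronic barriers of 12.4 kcal/mol for the methoxymethyl member and 15.8 kcal/mol for the cyclopropyl member.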